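What did the forecaster have to go on? The drawn structures, the list of bonds that change, the level and the medium. What did it lack? Every number of the calculation.

The reactant `[H]/N=[C:3]1\[NH:8][CH:9]1/[C:2](C)=N/[H]` holds a three-membered ring of C3, N8 and C9. C3 bears an imine nitrogen outside the ring, and C9 bears C2, a carbon with a methyl group and an imine nitrogen of its own. The product `[H]/N=[C:3]([C:2](C)=N)\[CH:9]=[N:8]/[H]` is an open chain. Between these two drawings C2-C9 breaks, C3-N8 breaks and C3-C2 forms, while C9-N8, drawn single in the ring, rises to a double bond. The four reacting atoms form a ring of four at the transition state.

How high did the forecaster place the barrier? The forecaster reasoned that opening the ring and gaining a conjugated chain of imines should give the step a driving force. It expected the barrier to stand high all the same, since the migrating group would have to bridge C9 and C3 with partial bonds to both. The forecaster thought that the imine on C3 would do little for whatever charge or radical character builds up there, which is probably mistaken, since the imine nitrogen's lone pair can stabilise a positive charge on C3, as in a nitrilium ion.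

What did it say about the geometry? The forecaster pictured C3-N8 as stretched beyond a single bond but not broken at the transition state. It expected C3-C2 to be only partly formed, with C2 still close to C9. The forecaster assumed that the bond changes would progress side by side, so that the transition state should be central.

What must be known to test this? The distances come to hand at once. The saddle point shows C2-C9 at 1.82 Å and C3-N8 at 2.46 Å and C3-C2 at 2.14 Å at the transition state.

Distances alone say nothing on each bond's share of its change, and for that a definition is needed: by bond order is meant the Wiberg bond order in the IAO basis, by charge the IAO charge, at B3LYP-D3(BJ)/def2-SVP on the data set's geometries. The calculation gives a C2-C9 bond order of 0.49 at the transition state, a C3-N8 bond order of 0.27 and a C3-C2 bond order of 0.28. The bond inside the old ring that stays shows a C9-N8 bond order of 1.43. How far has each of the three come? On the two breaking bonds: C2-C9 has made 51% of its change in bond order, and C3-N8 has made 78% of its change in bond order. On the forming bond: C3-C2 has made 28% of its change in bond order. The guess that the bond changes would progress side by side does not hold: C3-N8 runs ahead and C3-C2 lags behind. For the mean of the three: on average the three forming and breaking bonds stand at 52% of their change in bond order. Where does the charge sit? The calculation gives N8 with a charge of -0.62 e and C3 with a charge of 0.20 e.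

Now the energies, and a convention is needed for them: the level is B3LYP-D3/TZVP in the gas phase and the energies are given in electronic energy, unless something else is named; a barrier is counted from the reactant as the data set optimised it on its own. The RGD1 data set reports no path followed from this saddle point at a DFT level; it assigned the saddle point to this reaction with a trained classifier; the energies, at B3LYP-D3/TZVP, are the set's own, and the bond orders and charges are ours, at B3LYP-D3(BJ)/def2-SVP on the set's geometries. The data set lists this step in the opposite direction: the side told here as the reactant is the one that it lists as the product, and the barrier told here is counted from the data set's own energies of the saddle point and of that side. For the climb the calculation gives a 59.4 kcal/mol barrier in electronic energy at B3LYP-D3/TZVP in the gas phase (above the reactant as the data set optimised it on its own). The balance of the two sides comes out as a reaction energy of -15.8 kcal/mol in electronic energy at B3LYP-D3/TZVP in the gas phase (between the molecules of the two sides, each as the data set optimised it on its own). For the way back the calculation gives a 75.2 kcal/mol reverse barrier in electronic energy at B3LYP-D3/TZVP in the gas phase (above the product as the data set optimised it on its own).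

That leaves the verdicts, item by item. On the barrier: the blind forecast of 40.0 kcal/mol for the barrier in electronic energy at B3LYP-D3/TZVP in the gas phase (above the reactant as the data set optimised it on its own) lies 19.4 kcal/mol under the calculated value. On the ring bond: the blind forecast of 2.05 Å for C3-N8 at the transition state is 0.41 Å shorter than the calculated value. On the new bond: the forecast of 2.15 Å for C3-C2 is 0.01 Å longer than the calculated value and counts as a hit. On the position of the saddle point: the blind forecast that the transition state would be central holds: this is a central transition state.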